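Question: for the reaction `[H]/N=[CH:6]\C.[H]/N=[C:9](/C)[OH:8]>>[H]/N=[C:9](C)\[C:6](C)=N\[H].[OH2:8]`, what does a reader of the bare structures foresee for the barrier, for the lengths of C9-C6 and C9-O8 at the saddle point and for the position of that saddle point, and what does the calculation give?

The forecaster thought at once of a four-centre exchange between two closed-shell molecules. The drawn structures say this much. The reactant `[H]/N=[CH:6]\C` carries H6 on C6, and the reactant `[H]/N=[C:9](/C)[OH:8]` carries the hydroxyl oxygen O8 on C9. In the products `[H]/N=[C:9](C)\[C:6](C)=N\[H]` and `[OH2:8]`, C9-C6 forms and O8-H6 forms, whereas C6-H6 breaks and C9-O8 breaks. The reacting atoms C6, H6, O8 and C9 form a ring of four atoms at the transition state.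

The forecaster reasoned that nothing is at hand to relay the hydrogen. It judged C6-H6 to be a strong bond of no acidity on an unsaturated carbon. It thought that C9-O8 gains strength from the oxygen lone pair conjugating with the neighbouring carbon-nitrogen double bond. To the forecaster, both features argued for a high barrier, and it thought the tight ring with its poor overlap for the hydrogen transfer argued the same. Some relief was expected from C9, which could take on cationic character supported by its nitrogen and its methyl group as the hydroxyl group departs. The forecaster pictured C6 as an anion-like or carbene-like centre once H6 goes to oxygen. It therefore expected C9-O8 to be strongly stretched and C9-C6 to be still rather long at the saddle point. The forecaster assumed a reaction energy close to zero, and it inferred from this that the transition state would be central. It reasoned that attraction between the two partners should take a little off the barrier.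

The RGD1 data set gives the saddle point and the energies: electronic energies at B3LYP-D3/TZVP in the gas phase, each side as the set optimised it, each molecule on its own. Ours, on the set's geometries, are the bond orders (Wiberg, IAO basis) and the IAO charges, at B3LYP-D3(BJ)/def2-SVP. The set assigned the saddle point to this reaction with a trained classifier, and it reports no path followed from it at a DFT level.

The geometry comes first. The optimised saddle point has C9-C6 measuring 2.26 Å at the transition state. On this new carbon-carbon contact: the forecast of 2.00 Å for C9-C6 came out 0.26 Å too short. The bond from C9 to the hydroxyl oxygen is next, with C9-O8 measuring 1.98 Å. The forecast of 1.95 Å for C9-O8 came out 0.03 Å too short, which counts as a hit. The hydrogen sits between its two partners, with C6-H6 measuring 1.41 Å and O8-H6 measuring 1.20 Å.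

How far has each bond come in bond order? For the two forming bonds, C9-C6 stands at 26% of its change in bond order, and O8-H6 stands at 48% of its change in bond order. For the two breaking bonds, C6-H6 stands at 58% of its change in bond order, and C9-O8 stands at 65% of its change in bond order. Within the pair at C9, C9-O8 is further along than C9-C6 at the transition state. Over the whole ring, the four forming and breaking bonds have made 49% of their change in bond order on average at the transition state. As to where the saddle point lies between the two sides, the blind forecast that the transition state would be central holds: the saddle point is central.

The energies close the answer. Between the two sides the calculation finds a 3.5 kcal/mol reaction energy. The way back has a 74.3 kcal/mol reverse barrier above the separate products. In the forward direction the saddle point stands at a 77.8 kcal/mol barrier above the separate reactants. Here the blind forecast of 80.0 kcal/mol for the barrier came out 2.2 kcal/mol too high.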